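In the reactant `N[C:7](=O)[NH:1][CH2:3]O`, C3 carries a hydroxyl group and two hydrogens, one of them H3, and is bonded to N1. N1 carries one hydrogen and joins C3 to C7. C7 is a carbonyl carbon that also bears an amino group, so the molecule is a urea with a hydroxymethyl group on one of its two nitrogens. The step as drawn is `N[C:7](=O)[NH:1][CH2:3]O>>[H]/[N:1]=[CH:3]\O.N[CH:7]=O`. The steps of its class are taken from two public data sets and computed anew: those in which the same pattern of bonds between the same elements forms, breaks and changes in order. One molecule enters and two leave. Four atoms react: C3, N1, C7 and H3. The two fragments of the reactant are joined through N1-C7, the bond between the carbonyl carbon and the substituted nitrogen, and this bond breaks. H3 leaves C3 as C3-H3 breaks and arrives at C7 as C7-H3 forms, so the hydrogen passes from the hydroxymethyl carbon to the carbonyl carbon. C3-N1 rises to a double bond. At the saddle point C3, N1, C7 and H3 form a ring of four atoms. The hydroxyl group on C3, the hydrogen on N1, and the carbonyl oxygen and amino group on C7 keep their bonds. The products are `N[CH:7]=O`, formamide, in which C7 now bears the former H3 where it bore N1, and `[H]/[N:1]=[CH:3]\O`, formimidic acid, in which C3 bears the hydroxyl group and one hydrogen. Barriers from the minimum at the reactant end of the path, in electronic energy, in the gas phase, on geometries optimised at B3LYP-D3(BJ)/def2-SVP. At B3LYP/def2-SVP this step's barrier is 95.5 kcal/mol, at B3LYP-D3(BJ)/def2-SVP 95.3 kcal/mol: a move by -0.2 kcal/mol. For that change the class's median is -0.3 kcal/mol over 86 steps computed alike; eight of ten lie between -0.7 kcal/mol and +0.2 kcal/mol; this step lies inside that span. The class's median move, -0.3 kcal/mol, is small: what counts on a next step of this class computed alike is the allowance: the barrier at B3LYP/def2-SVP with the median added came within 0.5 kcal/mol of the barrier at B3LYP-D3(BJ)/def2-SVP in eight of ten or more of these steps. For this step the sum is 95.2 kcal/mol and the barrier at B3LYP-D3(BJ)/def2-SVP 95.3 kcal/mol: 0.1 kcal/mol apart, within the allowance; taken as it is, the barrier at B3LYP/def2-SVP misses that at B3LYP-D3(BJ)/def2-SVP by 0.2 kcal/mol; this step is one of the 86 steps counted.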